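`C[CH2:1][OH:7].COC(C[C:3](C)=[O:8])OC>>C[CH:1]=[O:7].COC(C[C@H:3](C)[OH:8])OC`

`C[CH2:1][OH:7].COC(=O)OC[C:3](C)=[O:8]>>C[CH:1]=[O:7].COC(=O)OC[C@H:3](C)[OH:8]`

The pair shown is made of two reactions of a single class: from left to right as drawn, an uncatalysed transfer of two hydrogens from an alcohol to a carbonyl group each time.

The single change between the two structures is one group: the dimethoxymethyl member carries a dimethoxymethyl group where the methoxycarbonyloxy member carries a methoxycarbonyloxy group. On the left-hand side of each reaction stand ethanol and a methyl ketone, whose carbonyl carbon C3 is double-bonded to O8 and joined to a methyl group and a methylene carbon. On the right-hand side stand acetaldehyde and the secondary alcohol derived from that ketone. In both members, the right-hand side has two bonds that the left-hand side lacks: H1-C3, on the former carbonyl carbon, and H7-O8, which makes O8 a hydroxyl oxygen. Two bonds of ethanol are gone: H1-C1 and O7-H7. C3-O8 drops to a single bond, and C1-O7 rises to a double bond. On both sides of each reaction, the changed group stands on the methylene carbon bonded to C3, and that methylene carbon lies between the group and C3. The dimethoxymethyl group is attached there through its carbon, the methoxycarbonyloxy group through an oxygen.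

Reaction energies are ranked with their signs, the more negative being the lower, and not ranked at 1.0 kcal/mol or less apart; for both members the reaction energy is taken between the separate, relaxed molecules of the two sides, right-hand side less left-hand side; neither the level nor the medium changes: each number is a reaction energy at B3LYP-D3(BJ)/def2-SVP in the gas phase; the four numbers rest on the structures optimised at B3LYP-D3(BJ)/def2-SVP, on which the harmonic frequencies are computed at the same level; the conditions behind a free energy are an ideal gas at 1 atm for each molecule, and 298.15 K.

The reaction energies in electronic energy are 0.6 kcal/mol (the dimethoxymethyl member) and -1.1 kcal/mol (the methoxycarbonyloxy member); the difference comes to 1.7 kcal/mol, and the lower value belongs to the methoxycarbonyloxy member.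

In free energy the dimethoxymethyl member shows a reaction energy of 1.1 kcal/mol, the methoxycarbonyloxy member one of -0.1 kcal/mol; the difference comes to 1.2 kcal/mol, and the lower value belongs to the methoxycarbonyloxy member.

Run the methoxycarbonyloxy member's reaction forwards and the dimethoxymethyl member's backwards, on paper: the energy of that exchange is the methoxycarbonyloxy member's reaction energy less the dimethoxymethyl member's.

The dimethoxymethyl member's reaction energy shifts by +0.5 kcal/mol between electronic energy and free energy; the methoxycarbonyloxy member's shifts by +1.0 kcal/mol; the difference was -1.7 kcal/mol and becomes -1.2 kcal/mol: a change of 0.5 kcal/mol.

For this class the count runs over 242 pairs, which draw on 215 reactions: 0.4 kcal/mol is the median size of a difference's change, 0.9 kcal/mol that of a reaction energy's shift; in eight pairs out of ten the change is 0.9 kcal/mol or less; of 153 pairs with a lower member in electronic energy, that member is still the lower in free energy in 142, the other one in none, and the call is too close in 11; this pair is part of that count.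

Given a further pair from this class, the difference in free energy can be put equal to the one in electronic energy, a rule that is off by 0.9 kcal/mol or less eight times out of ten; the lower member stays the lower in 142 of 153 pairs that can be ranked; for a single reaction energy the median shift is 0.9 kcal/mol, two times the difference's 0.4 kcal/mol or more; whether the harmonic treatment is right in itself, these counts do not say.

Carried over unchanged, this pair's difference would be off by 0.5 kcal/mol, within the 0.9 kcal/mol allowed; and the methoxycarbonyloxy member keeps the lower reaction energy from electronic energy to free energy.

How often such an estimate holds was counted on some computed cases of the class; for further cases it may hold less often.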